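`O=[C:6]=[CH:7]F.COC(=O)OC[CH:5]=[O:3]>>COC(=O)OC[C@H:5]1[C@H:7](F)[C:6](=O)[O:3]1`

`O=[C:6]=[CH:7]C(F)(F)F.COC(=O)OC[CH:5]=[O:3]>>COC(=O)OC[C@@H:5]1[C@@H:7](C(F)(F)F)[C:6](=O)[O:3]1`

Each of the two reactions drawn here, read from left to right, is a [2+2] cycloaddition of a ketene with a carbonyl compound to a beta-lactone.

One change separates the two drawings, and it sits on the ketene: C7 bears a fluorine atom in the fluoro member and a trifluoromethyl group in the trifluoromethyl member. Either way, the group stands directly on a reacting atom, and C7 also keeps its one hydrogen. Note for later: in the trifluoromethyl member, C7 is bonded to the group's carbon, and the three fluorines sit on that carbon. In both ketenes, C7 is double-bonded to C6, and C6 is double-bonded to its own oxygen.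

The partner is the same aldehyde in both members. Its carbonyl carbon C5 is double-bonded to O3 and carries a hydrogen and a methylene, and that methylene is bonded to the oxygen of a methyl carbonate group.

The bond changes are the same for both members. Two bonds form: C7-C5 and C6-O3. C7-C6 drops to a single bond, and C5-O3 drops to a single bond. The outer oxygen on C6 stays double-bonded to it and becomes the lactone carbonyl.

Each product is a beta-lactone. Its ring has four atoms, three carbons and one oxygen. Going round the ring: C5, C7, C6, O3. C5 holds a hydrogen and the methylene with its methyl carbonate group, and C7 holds a hydrogen and the varied group.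

Electronic energy and the gas phase apply to every barrier here; either member's barrier starts from the separated molecules; each structure is the one optimised at B3LYP-D3(BJ)/def2-SVP, whatever the level of its energy; which barrier is the lower is said only for gaps over 1.0 kcal/mol.

The fluoro member's barrier stands at 13.3 kcal/mol and the trifluoromethyl member's at 24.9 kcal/mol at M06-2X/def2-TZVP: the two lie 11.6 kcal/mol apart, and the fluoro member has the lower barrier.

At ωB97M-V/def2-TZVP one finds a barrier of 12.1 kcal/mol for the fluoro member and of 23.4 kcal/mol for the trifluoromethyl member: the fluoro member has the lower barrier, by 11.3 kcal/mol.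

Set against M06-2X/def2-TZVP, ωB97M-V/def2-TZVP moves the fluoro member's barrier by -1.2 kcal/mol and the trifluoromethyl member's by -1.5 kcal/mol; taken as the trifluoromethyl member's barrier less the fluoro member's, the gap is +11.6 kcal/mol at M06-2X/def2-TZVP and +11.3 kcal/mol at ωB97M-V/def2-TZVP, a move of 0.3 kcal/mol.

Across 461 counted pairs of 357 reactions in this class, a barrier's move has a median size of 1.0 kcal/mol, a gap's move one of 0.2 kcal/mol, and eight of ten gaps move by no more than 0.6 kcal/mol; where the gap is called at M06-2X/def2-TZVP, in 335 pairs, the order holds at ωB97M-V/def2-TZVP in 322, turns in none and is too close to call in 13; this pair is one of those counted.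

With a further pair of the class in view, the gap at ωB97M-V/def2-TZVP is usually found within 0.6 kcal/mol of the gap at M06-2X/def2-TZVP; the barriers themselves move at least twice as far: 1.0 kcal/mol in the median against 0.2 kcal/mol; what is counted is what the change of level does to a pair's gap, not the error of either level.

This pair's gap moves by 0.3 kcal/mol, within the allowance of 0.6 kcal/mol; the order of the two holds, with the fluoro member the lower at M06-2X/def2-TZVP as at ωB97M-V/def2-TZVP.

How often such an estimate holds was counted on some computed cases of the class; for further cases it may hold less often.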